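How high is the climb when the ring carbon of the substrate bonds to the methyl acrylate? The reaction as drawn is `c1cc(-c2oc(/C=N/N[C@@H]3CNC[CH:7]C3)cc2)cc(c1)C(F)(F)F.C(OC)(=O)[CH:1]=[CH2:2]>>c1ccc(C(F)(F)F)cc1-c1oc(/C=N/N[C@@H]2CNC[C@H:7]([CH2:2][CH:1]C(OC)=O)C2)cc1`. The change drawn is an attack of a carbon radical on an alkene with an acceptor group.

What has to be known before any energy comes in? The drawn structures come at the head of the list. In the substrate, C7 is the ring carbon with one hydrogen and an unpaired electron, in a six-membered ring that holds one nitrogen atom. Its two ring neighbours are methylene groups. In the methyl acrylate, C2 is the methylene end of the alkene, and C1 carries the ester group and one hydrogen. One bond forms, C7-C2, and C2-C1 turns into a single bond. In the product, C1 bears the unpaired electron beside the ester group.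

Two lengths have to be known. How long is the forming bond at the saddle point, and what has become of the alkene bond there? The transition state shows C7-C2 at 2.34 Å in the transition state and a C2-C1 distance of 1.35 Å in the transition state. The alkene bond needs its two neighbours for comparison: the reactant has C2-C1 measuring 1.32 Å at the reactant end, and the product has C2-C1 measuring 1.48 Å at the product end. For the forming bond, the product shows a C7-C2 distance of 1.54 Å at the end of the path.

Only now can the energy be asked about: what does the transition state cost, and where does the step stop? For what comes next, barriers start from the complex of both partners, in gas-phase electronic energy. The origin of both geometries and energies is OrbMol v2, which is a neural network potential. In the calculation, this step has a barrier that comes to 3.3 kcal/mol. The step as a whole comes out with a reaction energy of -27.7 kcal/mol from the first minimum to the last. The start is one located arrangement of the partners, in one conformer, which need not be the lowest. The potential was built to copy ωB97M-V in def2-TZVPD.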